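The bonds to account for in `C[N:1]1[CH:9]=[C:4](C2CC2)[C:3](=O)[C:6]1=[O:5]>>C/[N:1]=[CH:9]/[C:4](C1CC1)=[C:3]=O.[C-:6]#[O+:5]` are N1-C6 and C6-C3: both break, and none is drawn as forming. N1, C9, C4, C3 and C6 make up a ring of five atoms as drawn, with a methyl group on N1 and a cyclopropyl group on C4. Cutting both bonds takes C6 out of the ring together with O5 and leaves an open chain running from N1 through C9 and C4 to C3. In that chain N1-C9 rises to a double bond, C4-C9 drops to a single bond and C3-C4 rises to a double bond, while in the departing fragment C6-O5 rises to a triple bond. As drawn, from left to right, this step is a loss of carbon monoxide from a pyrrole-2,3-dione to an imidoylketene.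

What has to be known here, and at which level? The saddle point and the minima on both sides were optimised at B3LYP-D3(BJ)/def2-SVP, and each further level is a single point on those structures. How high is the barrier at the geometry's own level? What does each other level give? How far does each value stand from the geometry's own?

Throughout, energies are given in electronic energy at B3LYP-D3(BJ)/def2-SVP in the gas phase and a barrier is counted from the reactant at its lowest located minimum, unless something else is named. For this saddle point the calculation finds a barrier that comes to 46.5 kcal/mol above the reactant at its lowest located minimum, in electronic energy at B3LYP-D3(BJ)/def2-SVP in the gas phase. The first single point brings a barrier that comes to 46.4 kcal/mol above the reactant at its lowest located minimum, in electronic energy at B3LYP/def2-SVP//B3LYP-D3(BJ)/def2-SVP in the gas phase. The second has a barrier that comes to 52.7 kcal/mol above the reactant at its lowest located minimum, in electronic energy at ωB97X-D/def2-SVP//B3LYP-D3(BJ)/def2-SVP in the gas phase. The third gives a barrier that comes to 46.2 kcal/mol above the reactant at its lowest located minimum, in electronic energy at M06-2X/6-31G(d)//B3LYP-D3(BJ)/def2-SVP in the gas phase. The fourth comes out with a barrier that comes to 43.9 kcal/mol above the reactant at its lowest located minimum, in electronic energy at M06-2X/6-311+G(d,p)//B3LYP-D3(BJ)/def2-SVP in the gas phase.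

Now the other end of the path, the two products as drawn. The geometry's own level has a 40.8 kcal/mol reaction energy between the separate, relaxed molecules of the two sides, in electronic energy at B3LYP-D3(BJ)/def2-SVP in the gas phase. The single points, in the same sequence, begin with a 36.7 kcal/mol reaction energy between the separate, relaxed molecules of the two sides, in electronic energy at B3LYP/def2-SVP//B3LYP-D3(BJ)/def2-SVP in the gas phase. Next stands a 43.3 kcal/mol reaction energy between the separate, relaxed molecules of the two sides, in electronic energy at ωB97X-D/def2-SVP//B3LYP-D3(BJ)/def2-SVP in the gas phase. The third entry is a 35.9 kcal/mol reaction energy between the separate, relaxed molecules of the two sides, in electronic energy at M06-2X/6-31G(d)//B3LYP-D3(BJ)/def2-SVP in the gas phase. The fourth is a 30.2 kcal/mol reaction energy between the separate, relaxed molecules of the two sides, in electronic energy at M06-2X/6-311+G(d,p)//B3LYP-D3(BJ)/def2-SVP in the gas phase.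

How far does each barrier stand from the value at the geometry's own level? Start with the dispersion term: at B3LYP-D3(BJ)/def2-SVP, in electronic energy, the D3(BJ) dispersion term moves the barrier, counted from the reactant at its lowest located minimum, by 0.1 kcal/mol: the two values count as about the same. For the second single point, going from B3LYP-D3(BJ)/def2-SVP to ωB97X-D/def2-SVP//B3LYP-D3(BJ)/def2-SVP, in electronic energy in the gas phase, raises the barrier, counted from the reactant at its lowest located minimum, by 6.2 kcal/mol. For the third, going from B3LYP-D3(BJ)/def2-SVP to M06-2X/6-31G(d)//B3LYP-D3(BJ)/def2-SVP, in electronic energy in the gas phase, moves the barrier, counted from the reactant at its lowest located minimum, by 0.3 kcal/mol: the two values count as about the same. For the fourth, going from B3LYP-D3(BJ)/def2-SVP to M06-2X/6-311+G(d,p)//B3LYP-D3(BJ)/def2-SVP, in electronic energy in the gas phase, lowers the barrier, counted from the reactant at its lowest located minimum, by 2.6 kcal/mol.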